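How close can someone come to this step's barrier and transition state from the structures alone?

Let us begin with what the forecaster could see: the structures, the bonds that change, the level and the medium. Every number of the calculation stayed hidden from it. The step, as drawn, is `C[C:2](=O)[O:9]/[C:5](C)=[N:3]/C1OCCO1>>C[C:2](=O)[N:3](C1OCCO1)[C:5](C)=[O:9]`. The step drawn here, read from left to right, is a Mumm rearrangement.

Read the left side atom by atom. C2 carries a methyl group and a doubly bonded oxygen, and it is tied to O9. O9 stands on C5, which also carries a methyl group and is doubly bonded to N3. The substituent on that nitrogen is a five-membered ring with two oxygen atoms, attached through the carbon between them. On the right side, N3 carries that ring, C2 and C5. Reading across, N3-C2 forms and O9-C2 breaks. C5-O9 rises to a double bond, and C5-N3 drops to a single bond.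

The forecaster pictured N3, C5, O9 and C2 joined in one small ring at the transition state. It reasoned that C2 would have to pass through a tetrahedral-like arrangement inside that ring. The forecaster thought the lone pair on N3 would be a good nucleophile toward C2. It assumed that the ring on N3 and the two methyl groups would do little for the barrier. The forecaster inferred its figure for the barrier from that tight arrangement. It reasoned that the two partial bonds would be of similar length, and it expected a definite figure for each. It reasoned that both bonds would be partly changed at a geometry roughly midway, and it concluded that the position would be central.

Now to the computed saddle point, which has a single imaginary frequency of 350i cm-1. For the new bond, the optimised product has N3-C2 at 1.42 Å at the product end of the path, and the optimised saddle point has N3-C2 at 1.92 Å at the transition state. The forecast of 1.98 Å for N3-C2 is 0.06 Å longer than the calculated value and counts as a hit. For the other drawn bond, the optimised reactant has O9-C2 at 1.40 Å at the reactant end of the path, and the optimised saddle point has O9-C2 at 1.73 Å at the transition state. The forecast of 1.76 Å for O9-C2 is 0.03 Å longer than the calculated value and counts as a hit.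

Energy is the next question. Barriers are counted from the minimum at the reactant end of the path; unless something else is named they are given in enthalpy, in the gas phase, at ωB97M-V/def2-TZVP//B3LYP-D3(BJ)/def2-SVP. How high is the climb? On the geometries optimised at B3LYP-D3(BJ)/def2-SVP, the saddle point's and those of the minima on both sides, the barrier in enthalpy above the minimum at the reactant end of the path in the gas phase comes to 14.4 kcal/mol at B3LYP-D3(BJ)/def2-SVP, 14.0 kcal/mol at B3LYP-D3(BJ)/6-31G(d), 13.9 kcal/mol at PBE0-D3(BJ)/def2-SVP, 15.8 kcal/mol at ωB97X-D/def2-SVP and 15.9 kcal/mol at ωB97M-V/def2-TZVP. The blind forecast of 27.0 kcal/mol for the barrier in enthalpy above the minimum at the reactant end of the path at ωB97M-V/def2-TZVP//B3LYP-D3(BJ)/def2-SVP in the gas phase lies 11.1 kcal/mol over the calculated value. Across the whole step, the calculation reports a reaction energy of -12.9 kcal/mol in enthalpy between the minima at the two ends of the path at ωB97M-V/def2-TZVP//B3LYP-D3(BJ)/def2-SVP in the gas phase.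

What remains is the electronic look of the saddle point. The bond orders are of Wiberg's kind, in the IAO basis and the charges are IAO charges, at B3LYP-D3(BJ)/def2-SVP. Charges on the reacting atoms can be read at both places on the path. The reactant has N3 with a charge of -0.38 e at the reactant end of the path, and the saddle point has N3 with a charge of -0.35 e at the transition state. The oxygen shows O9 with a charge of -0.33 e at the reactant end of the path and O9 with a charge of -0.41 e at the transition state. The acyl carbon shows C2 with a charge of 0.54 e at the reactant end of the path and C2 with a charge of 0.51 e at the transition state.

Now the bonds at the saddle point. The two drawn changes stand at a bond order of 0.40 for N3-C2 and a bond order of 0.51 for O9-C2. The two bonds between C5 and its neighbours stand at a bond order of 1.31 for C5-O9 and a bond order of 1.53 for C5-N3. N3-C2 has made 38% of its change in bond order, and O9-C2 has made 46% of its change in bond order. The two forming and breaking bonds have made 42% of their change in bond order on average. The calculation also assigns a synchronicity of 0.90 at the transition state. In the motion across the saddle point, of the stretching of the two forming and breaking bonds in the imaginary mode, N3-C2 makes up 44%. On where the saddle point stands along the path, the blind forecast that the transition state would be central holds: the saddle point is central.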